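For the step `C[CH:8]1[NH:1][C:4](=O)[CH:7]1O>>C/[CH:8]=[CH:7]/O.O=[C:4]=[NH:1]`, how high is the barrier in each of two kinds of calculation, how does its class behave, and what is to be allowed for on a next step of that class?

C8 carries a methyl group and one hydrogen and is bonded to N1; C7 carries a hydroxyl group and one hydrogen and is bonded to the carbonyl carbon C4; N1 bears one hydrogen, and C4 bears the carbonyl oxygen. Steps of two public data sets, computed anew, with the same pattern of forming, breaking and order-changing bonds between the same elements make up its class.

The reactant `C[CH:8]1[NH:1][C:4](=O)[CH:7]1O` is a neutral beta-lactam: one nitrogen and three carbons make up its four-membered ring, and that ring holds an amide unit. The ring runs from C8 to N1, from N1 to C4, from C4 to C7, and from C7 back to C8. The hydroxyl group and the carbonyl group thus sit on neighbouring ring carbons, and the methyl group sits on the ring carbon bonded to nitrogen. The structure as drawn has no stereo marks at C7 or C8.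

The step takes this one molecule apart into two. Two bonds break, C7-C4 and C8-N1, and they lie opposite each other in the ring. At the saddle point the reacting atoms form a ring of four atoms. C7-C8 rises to a double bond in the enol `C/[CH:8]=[CH:7]/O`, drawn trans, with the hydroxyl group on C7 and the methyl group on C8. N1-C4 rises to a double bond in isocyanic acid `[NH:1]=[C:4]=O`, where C4 now bears two double bonds, to N1 and to its oxygen, and N1 keeps its hydrogen.

Gas phase, electronic energies, barriers from the minimum at the reactant end of the path; the geometries come from B3LYP-D3(BJ)/def2-SVP. At B3LYP/def2-SVP this step's barrier is 45.7 kcal/mol, at B3LYP-D3(BJ)/def2-SVP 45.1 kcal/mol: a move by -0.6 kcal/mol. The 85 steps of its class computed alike show -0.5 kcal/mol in the median for that change, eight of ten between -0.8 kcal/mol and +0.1 kcal/mol: this step lies inside that span. Between B3LYP/def2-SVP and B3LYP-D3(BJ)/def2-SVP the class's median move is small, -0.5 kcal/mol: on a next step of this class computed alike it is the allowance that counts: 0.6 kcal/mol around the barrier at B3LYP/def2-SVP with the median added, as in eight of ten or more of these steps. For this step the sum is 45.2 kcal/mol and the barrier at B3LYP-D3(BJ)/def2-SVP 45.1 kcal/mol: 0.1 kcal/mol apart, within the allowance; with nothing added the two barriers lie 0.6 kcal/mol apart; this step is itself among the 85 steps counted.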